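For `[CH:6]#[N+:2][S-:9].C[C:4](C)=[CH:3]c1ccncc1>>C[C:4]1(C)[S:9][N:2]=[CH:6][C@@H:3]1c1ccncc1`, which bonds have to be made and broken, between which labelled atoms, and what stands at those atoms on each side?

As drawn, from left to right, this step is a 1,3-dipolar cycloaddition of a nitrile sulfide to an alkene.

C6-C3 and S9-C4 are the two new bonds on the product side. No bond is gone outright: C3-C4 drops to a single bond, and C6-N2, a triple bond on the left, is a double bond on the right. The left side holds two molecules. The nitrile sulfide is a three-atom chain, with one hydrogen on C6, a formal positive charge on N2 and a formal negative charge on S9. In the alkene, C4 bears two methyl groups, and C3 bears one hydrogen and a pyridine ring, attached through the ring carbon opposite the ring nitrogen. The right side is one molecule with no formal charges. Its new ring is five-membered, made of one sulfur, one nitrogen and three carbons. That ring runs from S9 to N2, C6, C3 and C4, and C4 closes it on S9. C3 is a stereocentre, drawn with one configuration, and carries C6, C4, the pyridine ring and a hydrogen.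

The comparison is of electronic energies in the gas phase; a reaction energy is the difference between the separate, relaxed molecules of the two sides; the geometries come from B3LYP-D3(BJ)/def2-SVP and stay the same at both levels. This step's reaction energy reads -43.6 kcal/mol at B3LYP-D3(BJ)/def2-SVP and -40.3 kcal/mol at B3LYP-D3(BJ)/def2-TZVP: the reaction energy shifts by +3.3 kcal/mol. Over 792 counted steps of this class, the shift has its median at +3.6 kcal/mol; +2.7 kcal/mol to +4.7 kcal/mol holds eight of ten; among those counted, this step lies inside that span. On a further step of the class, the estimate of the reaction energy at B3LYP-D3(BJ)/def2-TZVP is the value at B3LYP-D3(BJ)/def2-SVP plus 3.6 kcal/mol, usually to within 1.1 kcal/mol, that span's farthest reach from its median; the margin is on the shift between the two levels alone, not on how accurate either level is. For this step the rule yields -43.6 kcal/mol plus 3.6 kcal/mol, that is -40.0 kcal/mol; the calculation at B3LYP-D3(BJ)/def2-TZVP has -40.3 kcal/mol, 0.3 kcal/mol away, inside the margin.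

How often such an estimate holds was counted on some computed cases of the class; for further cases it may hold less often.

On the same geometries the more reliable ωB97M-V/def2-TZVP gives this step a reaction energy of -51.1 kcal/mol.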